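Groups first. In `[O-:2][N+:5]1=[CH:7]CCC1` five atoms close a ring: N5 carries the formal plus charge and the oxygen O2 with the formal minus charge, and C7, joined to N5 by the double bond, bears one hydrogen and sits next to a ring methylene. In `[CH:8]#[C:3]COC(F)(F)F` the triple bond runs between C3 and C8. C8 is the terminal carbon with its hydrogen, and C3 bears a methylene that carries the trifluoromethoxy group.

The step as drawn: `C1C[N+:5]([O-:2])=[CH:7]C1.FC(F)(F)OC[C:3]#[CH:8]>>FC(F)(F)OC[C:3]1=[CH:8][O:2][N:5]2CCC[C@H:7]21`.

The step drawn here, read from left to right, is a 1,3-dipolar cycloaddition of a nitrone to an alkyne.

C7-C3 forms, O2-C8 forms, C3-C8 drops to a double bond, and C7-N5 drops to a single bond. The reacting atoms make a ring of five at the transition state.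

The forecaster reasoned that the triple bond would polarize poorly and that this would slow the step. It reasoned that the side chain on C3 would help only slightly. The forecaster expected the reaction to run downhill, but it thought that the lost pi bond and the weak nitrogen-oxygen bond of the product would moderate the gain.

How high is the saddle point? What follows is electronic energy at ωB97M-V/def2-TZVP on geometries from B3LYP-D3(BJ)/def2-SVP in the gas phase, with each barrier counted from the separated molecules, wherever nothing else is named. The calculation gives a barrier of 9.4 kcal/mol at ωB97M-V/def2-TZVP//B3LYP-D3(BJ)/def2-SVP in the gas phase, in electronic energy, above the separated molecules. On this height, the blind forecast of 14.0 kcal/mol for the barrier in electronic energy above the separated molecules at ωB97M-V/def2-TZVP//B3LYP-D3(BJ)/def2-SVP in the gas phase lies 4.6 kcal/mol over the calculated value.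

Next, the other kinds of energy. Zero-point energy is the vibrational energy that a molecule keeps even in its lowest vibrational state, and the bare electronic energy leaves it out. With that term included, the step has a barrier of 10.8 kcal/mol at ωB97M-V/def2-TZVP//B3LYP-D3(BJ)/def2-SVP in the gas phase, in electronic energy with zero-point energy, above the separated molecules. Enthalpy brings a barrier of 10.3 kcal/mol at ωB97M-V/def2-TZVP//B3LYP-D3(BJ)/def2-SVP in the gas phase, in enthalpy, above the separated molecules. The harmonic free energy comes to a barrier of 23.9 kcal/mol at ωB97M-V/def2-TZVP//B3LYP-D3(BJ)/def2-SVP in the gas phase, in free energy (harmonic, 1 atm), above the separated molecules. Changing the standard state gives a barrier of 22.0 kcal/mol at ωB97M-V/def2-TZVP//B3LYP-D3(BJ)/def2-SVP in the gas phase, in free energy (harmonic, 1 M), above the separated molecules. Treating the low modes after Grimme gives a barrier of 24.6 kcal/mol at ωB97M-V/def2-TZVP//B3LYP-D3(BJ)/def2-SVP in the gas phase, in free energy (low modes after Grimme, 1 atm), above the separated molecules. That treatment at the other standard state ends at a barrier of 22.7 kcal/mol at ωB97M-V/def2-TZVP//B3LYP-D3(BJ)/def2-SVP in the gas phase, in free energy (low modes after Grimme, 1 M), above the separated molecules.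

All of these start from the separated molecules. The two partners also form a complex at the reactant end of the path, and that minimum is a second starting point. Counted from there, the saddle point stands at a barrier of 18.4 kcal/mol at ωB97M-V/def2-TZVP//B3LYP-D3(BJ)/def2-SVP in the gas phase, in electronic energy, above the complex of the two partners. The free-energy counterpart is a barrier of 20.2 kcal/mol at ωB97M-V/def2-TZVP//B3LYP-D3(BJ)/def2-SVP in the gas phase, in free energy (low modes after Grimme, 1 M), above the complex of the two partners.

Now, where the step leads. The two sides show a reaction energy of -53.2 kcal/mol at ωB97M-V/def2-TZVP//B3LYP-D3(BJ)/def2-SVP in the gas phase, in electronic energy, between the separate, relaxed molecules of the two sides. The blind forecast of -31.0 kcal/mol for the reaction energy in electronic energy between the separate, relaxed molecules of the two sides at ωB97M-V/def2-TZVP//B3LYP-D3(BJ)/def2-SVP in the gas phase lies 22.2 kcal/mol over the calculated value. The path shows a reaction energy of -44.3 kcal/mol at ωB97M-V/def2-TZVP//B3LYP-D3(BJ)/def2-SVP in the gas phase, in electronic energy, between the minima at the two ends of the path. Its two minima also have a reaction energy of -41.8 kcal/mol at B3LYP-D3(BJ)/def2-SVP in the gas phase, in electronic energy, between the minima at the two ends of the path.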